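Student: How high is the barrier when these two molecules join, and how well could anyone have guessed it from the drawings alone?

Let us begin with what the forecaster could see, and what not. It had the drawn structures, the list of bonds that change, and the method to be used; it had no energy, no length and no bond order from the calculation. The reaction as drawn is `C1CC1[N+:4](=[CH2:9])[O-:6].C1[CH:1]=[CH:3]1>>C1CC1[N:4]1[CH2:9][C@H:1]2C[C@H:3]2[O:6]1`. To name the two molecules, partner A is `[CH2:9]=[N+:4]([O-:6])C1CC1`, which bears N4, O6 and C9, and partner B is `[CH:3]1=[CH:1]C1`, which bears C1 and C3. In partner A the nitrogen N4 bears a formal positive charge, the oxygen O6 a formal negative one, and C9 is a methylene end joined to N4 by a double bond. A cyclopropyl group sits on N4. Partner B is a ring of three carbons with the double bond between C1 and C3. Reading the product against the reactants, C9-C1 forms and O6-C3 forms. The result is a new ring of five atoms that shares the C1-C3 edge with the three-membered ring. On the way, C9-N4 drops to a single bond and C1-C3 drops to a single bond.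

Now the reasoning. The forecaster pictured both new bonds being made in one transition state. It reasoned that the unsubstituted C9 would leave little in the way of the approaching alkene. The cyclopropyl group on N4 was thought to be remote from the forming bonds. The forecaster judged the double bond of the small ring to be weak and its carbons already bent toward addition, so it expected a very reactive alkene and a barrier well below that of an ordinary alkene. Because it thought the step strongly exothermic and the alkene so reactive, it expected an early transition state with both new bonds still long. The two lengths should differ only slightly, and the forecaster expected the carbon-oxygen contact to be the longer one, since it thought that bonding to oxygen lags a little in additions of this kind.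

So much for the drawings; next comes the optimised saddle point, which is endo and in which the reacting atoms form a ring of five atoms. Take the carbon-carbon contact. The geometry has a C9-C1 distance of 2.23 Å at the transition state, and the forecast of 2.25 Å for C9-C1 came out 0.02 Å too long, which counts as a hit. For scale, the finished bond shows a C9-C1 distance of 1.52 Å at the product end of the path. On the oxygen side the structure has an O6-C3 distance of 2.24 Å at the transition state. The forecast of 2.30 Å for O6-C3 came out 0.06 Å too long, which counts as a hit. That bond ends as an O6-C3 distance of 1.41 Å at the product end of the path.

How far have the bonds come at that point? A word on the measure: charges are IAO charges and bond orders are Wiberg bond orders in the IAO basis, at B3LYP-D3(BJ)/def2-SVP. By this measure C9-C1 stands at 31% of its change in bond order at the transition state, and O6-C3 stands at 25% of its change in bond order. The bonds being given up show a bond order of 1.41 for C9-N4 and a bond order of 1.58 for C1-C3. As to where the saddle point lies on the path, the blind forecast that the transition state would be early holds: the transition state is early.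

Then the energies, and here a convention is needed: what follows is electronic energy at PBE0-D3(BJ)/def2-TZVP on geometries from B3LYP-D3(BJ)/def2-SVP in the gas phase wherever nothing else is named, with each barrier counted from the separated molecules. The whole step comes with a reaction energy of -59.1 kcal/mol in electronic energy between the separate, relaxed molecules of the two sides at PBE0-D3(BJ)/def2-TZVP//B3LYP-D3(BJ)/def2-SVP in the gas phase. What it costs to bend each molecule into its saddle-point shape can be asked separately. Partner A pays an electronic distortion energy of partner A of 7.4 kcal/mol at B3LYP-D3(BJ)/def2-SVP in the gas phase. Partner B pays an electronic distortion energy of partner B of 6.3 kcal/mol at B3LYP-D3(BJ)/def2-SVP in the gas phase. Against these stands an electronic interaction energy of -11.7 kcal/mol between the two distorted partners at the transition state at B3LYP-D3(BJ)/def2-SVP in the gas phase. At the level of the geometries themselves the climb comes out as a barrier of 1.9 kcal/mol in electronic energy above the separated molecules at B3LYP-D3(BJ)/def2-SVP in the gas phase. Your question, though, was about the refined energy, and there the calculation finds a barrier of 4.1 kcal/mol in electronic energy above the separated molecules at PBE0-D3(BJ)/def2-TZVP//B3LYP-D3(BJ)/def2-SVP in the gas phase. On that number, the blind forecast of 9.0 kcal/mol for the barrier in electronic energy above the separated molecules at PBE0-D3(BJ)/def2-TZVP//B3LYP-D3(BJ)/def2-SVP in the gas phase came out 4.9 kcal/mol too high.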